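`C=C(C)/[C:7](N)=[N:4]\[C:8](=O)[NH2:2]`

Let us put the bonds on the board. Two bonds are at stake as drawn: C7-N2 forms and C8-N2 breaks. So the amino group on N2 leaves one carbon and ends up on the other.

Here is the starting structure with its labels, `C=C(C)/[C:7](N)=[N:4]\[C:8](=O)[NH2:2]`, and here is where we want to arrive, `C=C(C)[C:7](N)([N:4]=[C:8]=O)[NH2:2]`. In the reactant, C7 carries the isopropenyl group and an amino group, and it is doubly bonded to N4. N4 is singly bonded to C8, and C8 is a carbonyl carbon that also holds N2. In the product, C7 has four single bonds, two of them to amino groups, and N4 sits in an isocyanate unit with C8 and the oxygen. Between the two drawings C7-N4 drops to a single bond, and C8-N4 rises to a double bond.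

Now we count the atoms that take part: C7, N4, C8, N2. N2 is attached to C8, C8 to N4, N4 to C7, so the new bond closes these atoms into a ring of four at the transition state.

What do we want to know? How high is the barrier for such a four-membered shift? Where along the path does the transition state lie? And where do the two bonds of N2 stand at the points we look at?

We need conventions to talk about any of that. For the energies, the level is B3LYP-D3(BJ)/def2-SVP in the gas phase and the energies are given in electronic energy, unless something else is named; a barrier is counted from the minimum at the reactant end of the path. For the bonds, bond orders are Wiberg bond orders in the IAO basis and charges are IAO charges.

We start at the reactant end and look at N2: how long is its distance to C7, and how does its bond to C8 look? The calculation gives that at 1% of the stretch of the path in which the bonds change the electronic energy at B3LYP-D3(BJ)/def2-SVP in the gas phase is 19.7 kcal/mol above the minimum at the reactant end of the path, with C7-N2 at 2.66 Å (bond order 0.02), C8-N2 at 1.42 Å (1.06).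

Next we ask for the top of the path. According to the calculation, the transition state lies at 64% of the stretch of the path in which the bonds change, and judged by how far the bond changes have come, the transition state is central. Is there any intermediate stop on the way? As the calculation has it, the path has a single stage.

How high is that top? For the climb the calculation gives a barrier of 44.6 kcal/mol in electronic energy above the minimum at the reactant end of the path at B3LYP-D3(BJ)/def2-SVP in the gas phase. A single-point energy on the same geometry gives a barrier of 42.8 kcal/mol in electronic energy above the minimum at the reactant end of the path at ωB97M-V/def2-TZVP//B3LYP-D3(BJ)/def2-SVP in the gas phase.

Then the two bonds of N2 themselves. On the side of the new bond, C7-N2 is half changed at 61% of the stretch of the path in which the bonds change. On the side of the old bond, C8-N2 is half changed at 72% of that stretch.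

Finally we step past the transition state and look once again at N2 between its two carbons, with both distances and both bond orders side by side. There the calculation finds that at 76% of the stretch of the path in which the bonds change the electronic energy at B3LYP-D3(BJ)/def2-SVP in the gas phase is 42.3 kcal/mol above the minimum at the reactant end of the path, with C7-N2 at 1.60 Å (bond order 0.79), C8-N2 at 1.74 Å (0.53).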